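Let us start with the bonds, and you can follow them on `C[C:7](C)([N:9]=O)[CH:3](N)[CH3:2]>>C[C:7](C)=[CH:3]N.O=[N:9][CH3:2]`. C2-N9 forms. C3-C2 breaks, and C7-N9 breaks as well. C7-C3, drawn single in the reactant, rises to a double bond in one of the products. What does that amount to? The reactant `[CH3:2][CH:3](N)[C:7](C)(C)[N:9]=O` carries a nitroso group on C7 and, on the neighbouring carbon C3, an amino group and the methyl carbon C2. The methyl group leaves C3 and ends up on the nitroso nitrogen N9, while N9 lets go of C7. Two molecules come out: `CC(C)=CN` and `CN=O`.

Which atoms take part at the saddle point? C2, C3, C7 and N9, and there the reacting atoms form a ring of four atoms. The saddle point and the minima on both sides of it were optimised at B3LYP-D3(BJ)/def2-SVP; every other level you will meet below is a single point on those structures.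

Now you need a convention, and here it is: what follows is electronic energy at B3LYP-D3(BJ)/def2-SVP in the gas phase wherever nothing else is named, with each barrier counted from the minimum at the reactant end of the path.

What is open? How high is the barrier of this step? How far does the number differ when you keep the structures and change the level? And what part of it belongs to the dispersion term?

Take the shifts ahead of the barriers themselves. The dispersion term comes as a statement of its own: at B3LYP-D3(BJ)/def2-SVP, in electronic energy, the D3(BJ) dispersion term moves the barrier, counted from the minimum at the reactant end of the path, by 0.4 kcal/mol, which counts as about the same. Then you turn to the other functional with the other basis set, where the calculation finds this: set against B3LYP-D3(BJ)/def2-SVP, M06-2X/def2-TZVP//B3LYP-D3(BJ)/def2-SVP raises the barrier, counted from the minimum at the reactant end of the path, by 9.7 kcal/mol, both in electronic energy in the gas phase.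

With the shifts in hand, you can look at the barriers in the same order of levels: keeping the structures of the saddle point and of the minima on both sides as B3LYP-D3(BJ)/def2-SVP gave them, the barrier in electronic energy above the minimum at the reactant end of the path in the gas phase is 54.2 kcal/mol at B3LYP-D3(BJ)/def2-SVP, 54.6 kcal/mol at B3LYP/def2-SVP and 63.9 kcal/mol at M06-2X/def2-TZVP.

And where do the two products lie relative to the reactant? For the geometry's own level the answer is a 15.7 kcal/mol reaction energy in electronic energy between the minima at the two ends of the path at B3LYP-D3(BJ)/def2-SVP in the gas phase. Leaving the dispersion term out, you get a 13.6 kcal/mol reaction energy in electronic energy between the minima at the two ends of the path at B3LYP/def2-SVP//B3LYP-D3(BJ)/def2-SVP in the gas phase. The remaining single points yield a 19.0 kcal/mol reaction energy in electronic energy between the minima at the two ends of the path at M06-2X/def2-TZVP//B3LYP-D3(BJ)/def2-SVP in the gas phase.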